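`[CH3:9][OH:6].C1CC1[N:5]=[CH2:8]`

Which of the bonds H9-C8, H6-N5, H9-C9 and O6-H6 have to be made, and which broken, in `[CH3:9][OH:6].C1CC1[N:5]=[CH2:8]>>[CH2:9]=[O:6].C1CC1[NH:5][CH3:8]`?

The step drawn here, read from left to right, is an uncatalysed transfer of two hydrogens from an alcohol to an imine.

What does each molecule bring to the step? The alcohol `[CH3:9][OH:6]` is methanol: C9 carries H9 and two other hydrogens, and O6 carries H6. The imine `[CH2:8]=[N:5]C1CC1` has C8 as a methylene end, double-bonded to N5, and N5 carries a cyclopropyl ring of three carbons.

Where do the two hydrogens go? H9-C9 breaks and H9-C8 forms, and O6-H6 breaks and H6-N5 forms: H9 passes from carbon to carbon, H6 from oxygen to nitrogen.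

What is new in the products? C9-O6 rises to a double bond and C8-N5 drops to a single bond. The products are formaldehyde `[CH2:9]=[O:6]` and the secondary amine `[CH3:8][NH:5]C1CC1`, in which N5 bears the former H6 and C8 is a methyl carbon.

On geometries from B3LYP-D3(BJ)/def2-SVP throughout: electronic energies in the gas phase, with barriers from the separated molecules.

32.3 kcal/mol at M06-2X/def2-TZVP, 32.1 kcal/mol at ωB97M-V/def2-TZVP: this step's barrier moves by -0.2 kcal/mol between the two.

Of its class 92 steps are computed alike: for them that move has a median of -0.2 kcal/mol, and eight of ten lie between -0.6 kcal/mol and +0.2 kcal/mol: this step lies inside that span.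

In the median the class hardly moves, by -0.2 kcal/mol: what matters is the allowance; for a next step of this class computed alike, add the class's median to its barrier at M06-2X/def2-TZVP and allow 0.4 kcal/mol either way for the barrier at ωB97M-V/def2-TZVP: in the class itself that held for eight of ten or more of the steps.

With nothing added this step's barriers at M06-2X/def2-TZVP and at ωB97M-V/def2-TZVP lie 0.2 kcal/mol apart; the class's median added gives a sum of 32.1 kcal/mol, 0.0 kcal/mol away: within the allowance.

This step is itself among the 92 steps counted.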